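In `CC(=O)O[C:9]([CH:4]=[CH2:1])=[CH2:3].FC(F)[CH:2]=[O:5]>>CC(=O)O[C:9]1=[CH:4][CH2:1][C@H:2](C(F)F)[O:5][CH2:3]1`, the first partner is a chain of four carbons, C1, C4, C9 and C3, with double bonds at C1-C4 and C9-C3. An acetoxy group sits on C9, an inner carbon of the chain and the direct neighbour of the methylene end C3. The other end, C1, is a bare methylene joined to C4, and C4 carries one hydrogen. In the second partner, the aldehyde carbon C2 carries the difluoromethyl group, and O5 is its doubly bonded oxygen. Two bonds form, C1-C2 and C3-O5, and the product contains a six-membered ring with O5 in it. C4-C9 rises to a double bond. C1-C4 drops to a single bond, C9-C3 drops to a single bond, and C2-O5 drops to a single bond. The step drawn here, read from left to right, is a hetero-Diels-Alder reaction of a diene with a heterodienophile. The saddle point discussed here is the endo one, with difluoromethyl as the reference group, and its reacting atoms form a ring of six atoms.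

How high is the climb to that saddle point? Which kind of energy, which zero and which level stand behind the figure that one quotes? Unless the sentence names something else, read every energy as electronic energy at ωB97M-V/def2-TZVP on geometries from B3LYP-D3(BJ)/def2-SVP in the gas phase and every barrier as measured from the separated molecules. The calculation finds a barrier that comes to 18.9 kcal/mol in electronic energy above the separated molecules at ωB97M-V/def2-TZVP//B3LYP-D3(BJ)/def2-SVP in the gas phase.

All the figures that come next belong to this one saddle point, and the kinds of energy can be taken in turn. Zero-point energy is the vibrational energy that a molecule retains even in its lowest vibrational state. With that term included, the step has a barrier that comes to 20.9 kcal/mol in electronic energy with zero-point energy above the separated molecules at ωB97M-V/def2-TZVP//B3LYP-D3(BJ)/def2-SVP in the gas phase. Enthalpy comes next, with a barrier that comes to 19.9 kcal/mol in enthalpy above the separated molecules at ωB97M-V/def2-TZVP//B3LYP-D3(BJ)/def2-SVP in the gas phase. The move to free energy yields a barrier that comes to 35.3 kcal/mol in free energy (harmonic, 1 atm) above the separated molecules at ωB97M-V/def2-TZVP//B3LYP-D3(BJ)/def2-SVP in the gas phase. Treating the low modes differently gives a barrier that comes to 35.4 kcal/mol in free energy (low modes after Grimme, 1 atm) above the separated molecules at ωB97M-V/def2-TZVP//B3LYP-D3(BJ)/def2-SVP in the gas phase. A change of standard state, with the harmonic treatment restored, gives a barrier that comes to 33.4 kcal/mol in free energy (harmonic, 1 M) above the separated molecules at ωB97M-V/def2-TZVP//B3LYP-D3(BJ)/def2-SVP in the gas phase. Applying both changes at once, the calculation arrives at a barrier that comes to 33.5 kcal/mol in free energy (low modes after Grimme, 1 M) above the separated molecules at ωB97M-V/def2-TZVP//B3LYP-D3(BJ)/def2-SVP in the gas phase.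

Now the geometries stay fixed and the level of theory changes. Side by side, the barrier in electronic energy above the separated molecules in the gas phase, always with the saddle point and the minima on both sides as optimised at B3LYP-D3(BJ)/def2-SVP, comes to 12.8 kcal/mol at B3LYP-D3(BJ)/def2-SVP, 17.4 kcal/mol at M06-2X/6-311+G(d,p), 14.2 kcal/mol at PBE0-D3(BJ)/def2-TZVP, 16.4 kcal/mol at ωB97X-D/def2-SVP and 18.9 kcal/mol at ωB97M-V/def2-TZVP. Set against the level that supplied the geometries, going from B3LYP-D3(BJ)/def2-SVP to PBE0-D3(BJ)/def2-TZVP//B3LYP-D3(BJ)/def2-SVP, in electronic energy in the gas phase, raises the barrier, counted from the separated molecules, by 1.4 kcal/mol. In the same comparison, going from B3LYP-D3(BJ)/def2-SVP to ωB97X-D/def2-SVP//B3LYP-D3(BJ)/def2-SVP, in electronic energy in the gas phase, raises the barrier, counted from the separated molecules, by 3.6 kcal/mol. For the remaining level, going from B3LYP-D3(BJ)/def2-SVP to M06-2X/6-311+G(d,p)//B3LYP-D3(BJ)/def2-SVP, in electronic energy in the gas phase, raises the barrier, counted from the separated molecules, by 4.6 kcal/mol.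

The path ends at the ring drawn on the right. The step shows a reaction energy of -29.8 kcal/mol in electronic energy between the minima at the two ends of the path at ωB97M-V/def2-TZVP//B3LYP-D3(BJ)/def2-SVP in the gas phase. The same path shows a reaction energy of -28.1 kcal/mol in electronic energy between the minima at the two ends of the path at B3LYP-D3(BJ)/def2-SVP in the gas phase.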